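`c1cc([C+]([CH:9]=[CH2:4])[CH:6]=[CH2:1])co1>>c1cc(C2=[CH:6][CH2:1][CH2:4][CH+:9]2)co1`

`c1coc([C+]([CH:9]=[CH2:4])[CH:6]=[CH2:1])c1>>c1coc(C2=[CH:6][CH2:1][CH2:4][CH+:9]2)c1`

The two reactions drawn here belong to one class: read from left to right, each is a 4 pi electrocyclic ring closure of a pentadienyl cation.

The reacting skeleton is identical in the 3-furyl member and the 2-furyl member: a chain of five carbons with the formal positive charge drawn on its central carbon. That central carbon carries a furyl group and two vinyl arms, one made of C6 and C1, the other of C9 and C4. C1 and C4 are the terminal methylene carbons of the chain. In both reactions C1-C4 forms and closes the chain into a ring, and no bond breaks. C6-C1 drops to a single bond, and C4-C9 drops to a single bond. The central carbon ends up doubly bonded to C6, and the positive charge is drawn on C9. The one change between the members lies in the furyl group's point of attachment. In the 2-furyl member the central carbon is joined to a ring carbon bonded directly to the furan oxygen; in the 3-furyl member it is joined to a ring carbon with no bond to that oxygen. The furyl group sits on neither atom of the new bond and next to neither. Each product is a cyclopentenyl cation: a five-membered carbocycle with two adjacent methylene groups, bearing the unchanged furyl group on one carbon of its double bond.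

The zero of both barriers is the reactant at its lowest located minimum; no lower barrier is named where the two lie within 1.0 kcal/mol; each structure is optimised at B3LYP-D3(BJ)/def2-SVP, and the harmonic frequencies are computed on it at the same level; the level and the medium stay the same throughout: B3LYP-D3(BJ)/def2-SVP, in the gas phase; a zero-point-corrected energy holds the electronic energy and the zero-point energy of the harmonic vibrations.

The 3-furyl member comes to a barrier of 16.1 kcal/mol in electronic energy, the 2-furyl member to one of 19.4 kcal/mol: the two lie 3.3 kcal/mol apart, and the 3-furyl member has the lower barrier.

The 3-furyl member's barrier stands at 15.4 kcal/mol and the 2-furyl member's at 18.7 kcal/mol in the zero-point-corrected energy; between the two lies a gap of 3.3 kcal/mol, the 3-furyl member being the lower.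

Going from electronic energy to the zero-point-corrected energy, the barrier of the 3-furyl member moves by -0.7 kcal/mol, that of the 2-furyl member by -0.7 kcal/mol; the gap, the 2-furyl member's barrier less the 3-furyl member's, stays at +3.3 kcal/mol: unchanged to the tenth.

For the 45 pairs counted in this class, which 32 reactions make up, the median size of a barrier's move is 0.6 kcal/mol, that of a gap's move 0.1 kcal/mol; 0.2 kcal/mol or less is the move of eight gaps in ten; the order that is called in electronic energy, in 40 pairs, stands in the zero-point-corrected energy in 40, is turned round in none and is too close to call in none; this pair is among those counted.

Turning to a further pair of the class, carry the gap over from electronic energy to the zero-point-corrected energy unchanged and allow 0.2 kcal/mol, which covers eight cases of ten; the barriers themselves move at least twice as far: 0.6 kcal/mol in the median against 0.1 kcal/mol; none of these numbers says how accurate the harmonic treatment is.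

Here the gap moves by 0.0 kcal/mol, which is within the allowance of 0.2 kcal/mol; the 3-furyl member has the lower barrier in electronic energy and in the zero-point-corrected energy alike: the order holds.

How often such an estimate holds was counted on some computed cases of the class; for further cases it may hold less often.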